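At the reactant end of the path stands `[H]/[O+]=[CH:9]\[N:8](C=C)[O-:4]`, an open chain. N8 carries three things: a vinyl group, the oxygen O4 with its formal negative charge, and the carbon C9. C9 in turn bears one hydrogen and is drawn with a double bond to a protonated oxygen, which holds the formal positive charge. O4 and C9 are both attached to N8 and have no bond to each other.

The product is `C=C[N:8]1[O:4][CH:9]1O`. Here O4 is bonded to C9, so a ring of three atoms has closed, made of N8, O4 and C9. The formal charges are gone, the protonated oxygen has become a hydroxyl group on C9, and the vinyl group still sits on N8. As drawn, one bond changes: C9-O4 forms. The reacting atoms at the transition state are the same three that make up the ring.

Several things are open. How close have O4 and C9 come where the bond change sets in, and what is the energy there? Where on the way does the transition state lie? How high is the barrier? And what does the new bond look like close to the product end?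

A word on the measures is needed to begin with: bond orders are Wiberg bond orders in the IAO basis. For the energies, the level is B3LYP-D3(BJ)/def2-SVP in the gas phase and the energies are given in electronic energy, unless something else is named; a barrier is counted from the minimum at the reactant end of the path.

The place to look at is the gap between O4 and C9, across the angle at N8. The calculation gives this answer for the start of the stretch: 1% into the stretch of the path in which the bonds change, the electronic energy at B3LYP-D3(BJ)/def2-SVP in the gas phase stands at 46.7 kcal/mol above the minimum at the reactant end of the path; C9-O4 is 2.03 Å long (bond order 0.27).

Does the ring closure pass through any resting place on the way? According to the calculation, the path has a single stage.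

Where, then, is the top of the path? The calculation finds that the transition state comes at 15% of the stretch of the path in which the bonds change. Measured on the bonds themselves, judged by how far the bond changes have come, the transition state is early.

How high is that top? For the closure of the three-membered ring the calculation gives a barrier of 48.7 kcal/mol in electronic energy above the minimum at the reactant end of the path at B3LYP-D3(BJ)/def2-SVP in the gas phase. On the same geometries, a second method yields a barrier of 46.2 kcal/mol in electronic energy above the minimum at the reactant end of the path at ωB97M-V/def2-TZVP//B3LYP-D3(BJ)/def2-SVP in the gas phase.

Beyond the top the question is how the new bond comes along. The calculation places its midpoint as follows: C9-O4 reaches half of its change at 37% of the stretch of the path in which the bonds change.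

What remains is the product end, where O4, C9 and N8 are settling into the ring and the oxygen on C9 is turning into a hydroxyl group. The thing to watch is again the distance from O4 to C9, with its bond order and the energy that goes with it. In the calculation, 93% into the stretch of the path in which the bonds change, the electronic energy at B3LYP-D3(BJ)/def2-SVP in the gas phase stands at 17.9 kcal/mol above the minimum at the reactant end of the path; C9-O4 is 1.48 Å long (bond order 0.85).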